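Which bonds change when this nitrile sulfide meets this aldehyde with its furan ring, and how far does the barrier of the step depend on the calculation behind it?

Let us start with the drawing, `N#CC[C:1]#[N+:2][S-:6].O=C/[CH:7]=[CH:9]/c1ccco1>>N#CC[C:1]1=[N:2][S:6][C@@H:7](C=O)[C@@H:9]1c1ccco1`. The molecule on the left is `N#CC[C:1]#[N+:2][S-:6]`, a chain of three atoms, C1, N2 and S6, with a triple bond between C1 and N2. N2 carries a formal positive charge and S6 a formal negative charge. C1 bears a methylene group, and that methylene group bears a cyano group, which stays untouched through the step. The other molecule is `O=C/[CH:7]=[CH:9]/c1ccco1`, an alkene with one hydrogen on each of its two carbons and its two substituents drawn trans. C7 bears a formyl group, and C9 bears a furan ring, joined through the ring carbon next to the ring oxygen.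

The step drawn here, read from left to right, is a 1,3-dipolar cycloaddition of a nitrile sulfide to an alkene.

Now follow the atoms. The ends of the chain are C1 and S6, and the alkene carbons are C9 and C7. C1-C9 forms, joining the carbon end of the chain to the carbon that bears the furan ring. S6-C7 forms, joining sulfur to the carbon that bears the formyl group. C9-C7 drops to a single bond. C1-N2, triple on the left, is drawn double on the right. The product `N#CC[C:1]1=[N:2][S:6][C@@H:7](C=O)[C@@H:9]1c1ccco1` has a new five-membered ring of C1, N2, S6, C7 and C9, with nitrogen and sulfur as neighbours and no formal charges, and C7 and C9 are stereocentres, each with one hydrogen.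

The geometries come from B3LYP-D3(BJ)/def2-SVP; the barriers, electronic energies in the gas phase, count from the complex of the two partners. Counted from the separated molecules this step's barrier at M06-2X/def2-TZVP is 5.4 kcal/mol: the two first bind to a complex 7.4 kcal/mol below them, and it is from that complex that the climb to the saddle point starts; so the barriers here count from it.

Between M06-2X/def2-TZVP and ωB97M-V/def2-TZVP this step's barrier moves by -1.3 kcal/mol: from 12.8 kcal/mol to 11.5 kcal/mol. Of its class 667 steps are computed alike: for them that move has a median of -0.9 kcal/mol, and eight of ten lie between -1.5 kcal/mol and -0.3 kcal/mol: this step lies inside that span. For a next step of this class computed alike: add the class's median to the barrier at M06-2X/def2-TZVP and allow for 0.6 kcal/mol: in eight of ten or more of these steps the sum lay that near the barrier at ωB97M-V/def2-TZVP. For this step too the sum came within the allowance: 11.9 kcal/mol, 0.4 kcal/mol from its barrier at ωB97M-V/def2-TZVP; taken as it is, the barrier at M06-2X/def2-TZVP misses that at ωB97M-V/def2-TZVP by 1.3 kcal/mol; this step is itself among the 667 steps counted.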